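`[CH2:8]=[N+:6]=[N-:2].CS(=O)(=O)[C:4](C)=[CH2:9]`

Start with what stays the same. In both reactions you have the same small molecule, `[CH2:8]=[N+:6]=[N-:2]`, and an alkene whose C4 carries a methyl group and whose C9 is a bare methylene end. Two bonds form, C8-C4 and N2-C9. In the same step C4-C9 drops to a single bond and C8-N6 drops to a single bond. What comes out is a ring of five atoms: C4, C8, N6, N2 and C9.

What is changed? One group on C4. The alkene `[CH2:9]=[C:4](C)S(C)(=O)=O` has the methylsulfonyl group there, and `C=C(C)[N+](=O)[O-]` has the nitro group. Where does that put the change? Directly on a reacting atom, on one end of a bond that forms. You can now ask three things. Does the barrier move when the group is swapped? Do the two new bonds come on differently? Does the place where the step ends move?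

Take the barrier. What follows is electronic energy at ωB97M-V/def2-TZVP on geometries from B3LYP-D3(BJ)/def2-SVP in the gas phase wherever nothing else is named, with each barrier counted from the separated molecules. Set the two groups side by side, and from the nitro member to the methylsulfonyl member the barrier in electronic energy above the separated molecules at ωB97M-V/def2-TZVP//B3LYP-D3(BJ)/def2-SVP in the gas phase goes down by 2.5 kcal/mol, from 13.1 kcal/mol to 10.6 kcal/mol.

Now go to the transition states, where the reacting atoms form a ring of five atoms in each member. By bond order is meant the Wiberg bond order in the IAO basis, at B3LYP-D3(BJ)/def2-SVP. How far has the system travelled by that point? The calculation answers for the pair: the transition state is early in both members.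

The group stands on C4. The bond to ask about next is C8-C4, with N2-C9 at the other end of the alkene beside it. Does one of them have the edge? In the optimised structures, C8-C4 and N2-C9 are about equally far along at the transition state of the methylsulfonyl member. Turn to the other group, and at the transition state of the nitro member, N2-C9 and C8-C4 are about equally far along. Across the pair, the two members are about the same in the mean share of their change in bond order that the two forming bonds have made, the share of its change in bond order that C8-C4 has made, the share of its change in bond order that N2-C9 has made and the synchronicity, all at the transition state.

Where does the step end? Both members arrive at the ring you drew, and the reaction energy in electronic energy between the separate, relaxed molecules of the two sides at ωB97M-V/def2-TZVP//B3LYP-D3(BJ)/def2-SVP in the gas phase for the nitro member, -38.3 kcal/mol, is higher than that for the methylsulfonyl member, -39.4 kcal/mol.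

Finally, put a second pair of barriers beside the first and judge for yourself how the effect hangs on the level: the barrier in electronic energy above the separated molecules at B3LYP-D3(BJ)/def2-SVP in the gas phase for the nitro member, 9.6 kcal/mol, is higher than that for the methylsulfonyl member, 5.2 kcal/mol.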